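At the reactant end of the path stands `N[C:3]1([N:4]=[C:8]=O)C(=O)C[NH:5]1`, with every bond still as drawn. C3 is a ring atom of a four-membered ring that also holds a carbonyl carbon, a methylene group and the ring nitrogen N5. Outside the ring, C3 carries an amino group and, through N4, an isocyanate group whose carbon is C8. The product `N[C:3]1=[N:4][C:8](=O)[NH:5]CC1=O` is a six-membered ring in which N5 is bonded to C8 and is a neighbour of C3 no longer. Reading one drawing against the other gives the list of changes. N5-C8 forms. N5-C3 breaks. C8-N4 drops to a single bond, and C3-N4 rises to a double bond. The four atoms C3, N4, C8 and N5 are the only ones whose bonding changes, and at the transition state the reacting atoms form a ring of four atoms. In effect N5 moves from one carbon to the other, and the two atoms N4 and C8 are taken up into the ring.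

Three things are open. How high is the barrier? Where on the path does the transition state lie? How do the making of the new bond and the loss of the old one share the path?

Two conventions are needed for what comes next. For the bonds, the bond orders are of Wiberg's kind, in the IAO basis and the charges are IAO charges. For the energies, unless something else is named, an energy here is an electronic energy at B3LYP-D3(BJ)/def2-SVP in the gas phase, and a barrier is counted from the minimum at the reactant end of the path.

The walk along the path begins with the two distances from N5, one to the isocyanate carbon and one to its old ring partner. In the calculation, 26% into the stretch of the path in which the bonds change, the electronic energy at B3LYP-D3(BJ)/def2-SVP in the gas phase stands at 18.6 kcal/mol above the minimum at the reactant end of the path; N5-C8 is 1.90 Å long (bond order 0.36), N5-C3 is 1.60 Å long (0.79).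

The next thing to look for is the top of the profile. As for its place, the transition state comes at 37% of the stretch of the path in which the bonds change, and judged by how far the bond changes have come, the transition state is central. At that place the same two bonds and the energy are read again: 37% into the stretch of the path in which the bonds change, the electronic energy at B3LYP-D3(BJ)/def2-SVP in the gas phase stands at 20.7 kcal/mol above the minimum at the reactant end of the path; N5-C8 is 1.74 Å long (bond order 0.56), N5-C3 is 1.71 Å long (0.65). The climb comes out as a barrier of 20.7 kcal/mol in electronic energy above the minimum at the reactant end of the path at B3LYP-D3(BJ)/def2-SVP in the gas phase. A single-point energy on the same geometries yields a barrier of 20.7 kcal/mol in electronic energy above the minimum at the reactant end of the path at ωB97M-V/def2-TZVP//B3LYP-D3(BJ)/def2-SVP in the gas phase.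

The third question concerns the two bonds of N5. For the bond that is made, N5-C8 is half changed at 38% of the stretch of the path in which the bonds change. For the bond that is given up, N5-C3 is half changed at 46% of that stretch. On the form of the whole profile, the path runs in one stage.

What remains is the product end, where the six-membered ring is closed and N5 is to be looked at once again in relation to both carbons. There, 100% into the stretch of the path in which the bonds change, the electronic energy at B3LYP-D3(BJ)/def2-SVP in the gas phase stands at 16.7 kcal/mol below the minimum at the reactant end of the path; N5-C8 is 1.43 Å long (bond order 1.01), N5-C3 is 2.47 Å long (0.01).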